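`CC(C)([C:4](C)=[O:5])[CH2:8][NH2:9]`

Student: If a paper quotes a barrier for this hydrogen shuffle, how far does that number depend on the level it was obtained at?

Tutor: Look at the ring of atoms in which the bonds change. At the saddle point the reacting atoms form a ring of six atoms: H8, C4, O5, H9, N9 and C8. The reactant `CC(C)([C:4](C)=[O:5])[CH2:8][NH2:9]` carries a ketone carbon C4 and, on the other side of the quaternary carbon, an aminomethyl group with C8 and N9. The product is `[H]/[N:9]=[CH:8]/C(C)(C)[CH:4](C)[OH:5]`. Reading one structure against the other, two bonds break and two bonds form. C8-H8 breaks and C4-H8 forms, so one hydrogen passes from carbon to carbon. N9-H9 breaks and O5-H9 forms, so a second hydrogen passes from nitrogen to oxygen. Within the same step C4-O5 drops to a single bond, and C8-N9 rises to a double bond. The ketone ends as an alcohol, the amine as an imine.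

Before any energy, the convention: the level is B3LYP-D3(BJ)/def2-SVP in the gas phase and the energies are given in electronic energy, unless something else is named; a barrier is counted from the minimum at the reactant end of the path. The saddle point and the minima on both sides were optimised there, and each other level is a single point on those structures.

What does leaving the geometry's own level do to the barrier? Take away the dispersion term and keep the rest: in electronic energy in the gas phase, the change from B3LYP-D3(BJ)/def2-SVP to B3LYP/def2-SVP//B3LYP-D3(BJ)/def2-SVP moves the barrier, counted from the minimum at the reactant end of the path, by 0.3 kcal/mol, which counts as about the same. Next comes a different level with the triple-zeta basis set: in electronic energy in the gas phase, the change from B3LYP-D3(BJ)/def2-SVP to M06-2X/def2-TZVP//B3LYP-D3(BJ)/def2-SVP raises the barrier, counted from the minimum at the reactant end of the path, by 5.1 kcal/mol. For the last level of the set, in electronic energy in the gas phase, the change from B3LYP-D3(BJ)/def2-SVP to ωB97M-V/def2-TZVP//B3LYP-D3(BJ)/def2-SVP raises the barrier, counted from the minimum at the reactant end of the path, by 4.5 kcal/mol.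

How high, then, is the barrier at each of them? In the same order of levels, with the saddle point and the minima on both sides kept as optimised at B3LYP-D3(BJ)/def2-SVP, the barrier in electronic energy above the minimum at the reactant end of the path in the gas phase comes to 53.9 kcal/mol at B3LYP-D3(BJ)/def2-SVP, 54.2 kcal/mol at B3LYP/def2-SVP, 59.0 kcal/mol at M06-2X/def2-TZVP and 58.4 kcal/mol at ωB97M-V/def2-TZVP.

And what of the energy between the two ends of the path? At the geometry's own level the calculation finds a reaction energy in electronic energy between the minima at the two ends of the path at B3LYP-D3(BJ)/def2-SVP in the gas phase that comes to 7.6 kcal/mol. Leaving out the dispersion term yields a reaction energy in electronic energy between the minima at the two ends of the path at B3LYP/def2-SVP//B3LYP-D3(BJ)/def2-SVP in the gas phase that comes to 7.9 kcal/mol. The third level has a reaction energy in electronic energy between the minima at the two ends of the path at M06-2X/def2-TZVP//B3LYP-D3(BJ)/def2-SVP in the gas phase that comes to 6.9 kcal/mol. The fourth returns a reaction energy in electronic energy between the minima at the two ends of the path at ωB97M-V/def2-TZVP//B3LYP-D3(BJ)/def2-SVP in the gas phase that comes to 7.6 kcal/mol.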